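Draw the two starting materials side by side: `CC(=O)OC[CH2:4][C:9](=O)[N:1]=[N+:2]=[N-:6]`, the acetoxymethyl member, and `[N-:6]=[N+:2]=[N:1][C:9](=O)[CH2:4]Oc1ccccc1`, the phenoxy member. Both have a carbonyl carbon, C9, with the azide chain N1, N2, N6 on it and a methylene carbon, C4, on its other side. Across the arrow, C4 moves from C9 to N1: C4-N1 forms, C4-C9 breaks and N1-N2 breaks, and C9-N1 rises to a double bond and N2-N6 to a triple bond. N2 and N6 leave as dinitrogen. Everything that differs sits on C4, the carbon that changes partners. In the phenoxy member an ether oxygen is bonded straight to C4 and carries the benzene ring. In the acetoxymethyl member C4 is bonded to a second methylene, and that methylene carries the oxygen of the acetate ester.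

The forecaster reasoned that C4 would carry partial positive character as it moved toward an electron-deficient N1. Any group feeding electron density into C4 should then lower the barrier. The forecaster expected the oxygen on C4 of the phenoxy member to do this through its lone pair. The ester oxygen of the acetoxymethyl member was expected to act only inductively and to pull density away from C4. The forecaster concluded that the phenoxy member would have the lower barrier and that the gap would be clear.

Energies are given in electronic energy at ωB97M-V/def2-TZVP//B3LYP-D3(BJ)/def2-SVP in the gas phase, unless something else is named, and a barrier is counted from the reactant at its lowest located minimum. The blind forecast that the phenoxy member would have the lower barrier does not hold: the barrier in electronic energy above the reactant at its lowest located minimum at ωB97M-V/def2-TZVP//B3LYP-D3(BJ)/def2-SVP in the gas phase for the phenoxy member, 29.6 kcal/mol, is higher than that for the acetoxymethyl member, 28.1 kcal/mol. In the calculation, the barrier in electronic energy above the reactant at its lowest located minimum at ωB97M-V/def2-TZVP//B3LYP-D3(BJ)/def2-SVP in the gas phase of the phenoxy member lies 1.5 kcal/mol above that of the acetoxymethyl member. On the size of the gap, the blind forecast of 2.5 kcal/mol for the gap by which the phenoxy member would lie below the other, both barriers taken in electronic energy above the reactant at its lowest located minimum at ωB97M-V/def2-TZVP//B3LYP-D3(BJ)/def2-SVP in the gas phase, came out 4.0 kcal/mol too large.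

The next bonds to ask about are the two at C4, C4-N1 and C4-C9. By bond order is meant the Wiberg bond order in the IAO basis, by charge the IAO charge, at B3LYP-D3(BJ)/def2-SVP. The two members are about the same in the share of its change in bond order that C4-N1 has made, the share of its change in bond order that C4-C9 has made, the share of its change in bond order that N1-N2 has made, the charge on C9 and the charge on N2, all at the transition state. C4-C9 and C4-N1 are about equally far along at the transition state of the acetoxymethyl member. N1-N2 breaks to set N2 and N6 free. At the transition state of the acetoxymethyl member, C4-N1 is less advanced than N1-N2, and N1-N2 is further along than C4-C9 at the transition state of the acetoxymethyl member. At the transition state of the phenoxy member, C4-N1 is less advanced than N1-N2, and at the transition state of the phenoxy member, C4-C9 is less advanced than N1-N2. Along the path, the transition state is early in both members.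

Now the charges on the two atoms of the new bond C4-N1. The charge on C4 at the transition state of the acetoxymethyl member, -0.26 e, is more negative than that at the transition state of the phenoxy member, -0.05 e. On the nitrogen end, the charge on N1 at the transition state of the acetoxymethyl member, -0.25 e, is more positive than that at the transition state of the phenoxy member, -0.28 e.

For the whole step, from azide to isocyanate and dinitrogen, the reaction energy in electronic energy between the separate, relaxed molecules of the two sides at ωB97M-V/def2-TZVP//B3LYP-D3(BJ)/def2-SVP in the gas phase for the phenoxy member, -57.0 kcal/mol, is lower than that for the acetoxymethyl member, -53.3 kcal/mol. For the barriers once more, the barrier in electronic energy above the reactant at its lowest located minimum at B3LYP-D3(BJ)/def2-SVP in the gas phase for the acetoxymethyl member, 36.1 kcal/mol, and that for the phenoxy member, 36.0 kcal/mol, are about the same.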